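Take the ring of five reacting atoms at the saddle point of `Br[C:6]#[N+:3][O-:5].CO/[CH:9]=[CH:1]/C=O>>CO[C@H:9]1[C:6](Br)=[N:3][O:5][C@@H:1]1C=O`: C6, N3, O5, C1 and C9. As drawn, from left to right, this step is a 1,3-dipolar cycloaddition of a nitrile oxide to an alkene.

What are you looking at on the left? The nitrile oxide is `[O-:5][N+:3]#[C:6]Br`. Read it along its chain: a bromine on C6, a triple bond from C6 to N3, and a single bond from N3 to O5. N3 carries the formal plus charge and O5 the formal minus charge. C6 bears nothing beyond the bromine and N3.

And the alkene? It is `CO/[CH:9]=[CH:1]/C=O`, with its double bond between C9 and C1. C9 bears a methoxy group and a hydrogen. C1 bears a formyl group and a hydrogen. The methoxy and formyl groups are drawn trans across that double bond.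

Which way round do the two molecules join? Read the labels and you have the answer. C6-C9 forms, joining the carbon of the nitrile oxide to the alkene carbon with the methoxy group. O5-C1 forms, joining the oxygen of the nitrile oxide to the alkene carbon with the formyl group.

What becomes of the multiple bonds? C9-C1 drops to a single bond. C6-N3, drawn triple on the left, is drawn double on the right.

So what is new in the product? It has a ring of five atoms, closed by C6-C9 and O5-C1. C6 keeps its bromine, and N3 and O5 carry no formal charge. C9 now bears the methoxy group and C1 bears the formyl group and O5, each with its hydrogen, and both carbons are drawn as stereocentres.

Both barriers count from the separated molecules, at B3LYP-D3(BJ)/def2-SVP in the gas phase, with geometries and harmonic frequencies of that level; in this class two molecules meet at the saddle point. Vibrations keep half a quantum each even at absolute zero: the zero-point energy; its change on the way to the saddle point goes into the barrier. In electronic energy 8.7 kcal/mol, with zero-point energy 9.1 kcal/mol: this reaction's correction comes to +0.4 kcal/mol. In the 1,460 reactions counted for this class the median correction is +0.8 kcal/mol, four in five from +0.2 kcal/mol to +1.2 kcal/mol. Among these reactions a correction of +0.8 kcal/mol brought the electronic barrier to the one with zero-point energy, within a margin of 0.6 kcal/mol, in at least four cases in five. For this reaction the sum is 9.5 kcal/mol, the computed barrier 9.1 kcal/mol: a gap of 0.4 kcal/mol, inside the margin.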